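I start with the drawing. The ring in `C[c:10]1[n:5][n:6][cH:2][n:9][n:7]1` has six atoms, four nitrogens and two carbons. C10 carries a methyl group and C2 carries a hydrogen. The alkene `[CH2:11]=[CH:1][N+](=O)[O-]` has its nitro group on C1, and C11 is a bare methylene end. The alkene `[CH2:11]=[CH:1]C` has a methyl group at that same C1. Nothing else differs between the two members.

The whole step, as drawn for the nitro member, is `C[c:10]1[n:5][n:6][cH:2][n:9][n:7]1.O=[N+]([O-])[CH:1]=[CH2:11]>>C[C@:10]12[N:5]=[N:6][C@H:2]([N:9]=[N:7]1)[CH2:11][C@@H:1]2[N+](=O)[O-]`. I write down the two new bonds: C10-C1 and C2-C11. So the one change stands directly on a reacting atom. Both members keep the methyl group on C10, so the varied group on C1 ends up on the carbon next to it.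

Now the expectation from the structures. The forecaster reasoned that the alkene would give electrons to the empty orbital of the tetrazine. The forecaster expected the methyl group to raise the occupied orbital of the alkene and narrow the gap to that empty orbital. It expected the nitro group to pull electron density out of the double bond and widen that gap. The forecaster concluded that the methyl member would have the lower barrier and that the nitro member would lie clearly above it.

The level is ωB97M-V/def2-TZVP//B3LYP-D3(BJ)/def2-SVP in the gas phase and the energies are given in electronic energy, unless something else is named; a barrier is counted from the separated molecules. The blind forecast that the methyl member would have the lower barrier holds: the barrier in electronic energy above the separated molecules at ωB97M-V/def2-TZVP//B3LYP-D3(BJ)/def2-SVP in the gas phase for the methyl member, 13.7 kcal/mol, is lower than that for the nitro member, 15.3 kcal/mol. On the size of the effect, the blind forecast of 5.0 kcal/mol for the gap by which the methyl member would lie below the other, both barriers taken in electronic energy above the separated molecules at ωB97M-V/def2-TZVP//B3LYP-D3(BJ)/def2-SVP in the gas phase, came out 3.4 kcal/mol too large. I note the plain difference between the members: the barrier in electronic energy above the separated molecules at ωB97M-V/def2-TZVP//B3LYP-D3(BJ)/def2-SVP in the gas phase of the nitro member lies 1.6 kcal/mol above that of the methyl member.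

I go to the saddle points now, one bond at a time. I begin with C10-C1, the bond on the changed atom. The bond orders are of Wiberg's kind, in the IAO basis, at B3LYP-D3(BJ)/def2-SVP. Here the two members are about the same in the C10-C1 distance, the mean share of their change in bond order that the two forming bonds have made and the synchronicity, all at the transition state.

Now C2-C11, the bond at the methylene end. I find C2-C11 measuring 2.04 Å at the transition state of the nitro member, and beside it C2-C11 measuring 2.07 Å at the transition state of the methyl member.

Within each member I set the two bonds against each other. C10-C1 at the transition state of the nitro member, 2.24 Å, is longer than C2-C11, 2.04 Å. C10-C1 at the transition state of the methyl member, 2.25 Å, is longer than C2-C11, 2.07 Å. On the position along the path, the transition state is early in both members.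

Where does the step end? I go to the product side. The reaction energy in electronic energy between the separate, relaxed molecules of the two sides at ωB97M-V/def2-TZVP//B3LYP-D3(BJ)/def2-SVP in the gas phase for the methyl member, -25.9 kcal/mol, is lower than that for the nitro member, -23.8 kcal/mol.

One more check on the barriers: the energies from the level that gave the geometries. The barrier in electronic energy above the separated molecules at B3LYP-D3(BJ)/def2-SVP in the gas phase for the methyl member, 9.7 kcal/mol, and that for the nitro member, 10.6 kcal/mol, are about the same.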